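In `O=c1o[cH:9][cH:2][c:1](C(F)(F)F)[cH:8]1.FC(F)(F)[C:7]#[CH:5]>>O=C1O[C@H:9]2[CH:2]=[C:1](C(F)(F)F)[C@@H:8]1[C:7](C(F)(F)F)=[CH:5]2` the bonds that have to be made are C8-C7 and C9-C5, and no bond has to be broken outright: two new bonds form, and every other change is a change of bond order.

As drawn, from left to right, this step is a Diels-Alder reaction of a 2-pyrone with an alkyne.

What does the ring bring to the step? The pyrone `O=c1[cH:8][c:1](C(F)(F)F)[cH:2][cH:9]o1` is a ring of six atoms, one oxygen and five carbons, and one of those carbons is a carbonyl carbon. The other four ring carbons run as a chain: C9, C2, C1, C8. The ring oxygen is bonded to C9 and the carbonyl carbon is bonded to C8, so the two ends of that chain are the atoms that take up the new bonds.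

What does the partner bring? The alkyne `[CH:5]#[C:7]C(F)(F)F` has C7 and C5 joined by a triple bond. C7 carries a trifluoromethyl group, and C5 carries a hydrogen.

Which groups stand at the reacting atoms? C9 bears a hydrogen and the ring oxygen. C8 bears a hydrogen and the carbonyl carbon. C2 bears a hydrogen, and C1 bears a trifluoromethyl group of its own, directly beside C8. The new bond C8-C7 therefore joins the ring carbon beside that group to the alkyne carbon that bears the other trifluoromethyl group. The new bond C9-C5 joins the ring carbon bearing the oxygen to the alkyne carbon bearing the hydrogen.

What becomes of the bonds already there? Written with localised double bonds, the pyrone has C2-C9 and C8-C1 as double bonds, with C1-C2 as the single bond between them. In the product C2-C9 drops to a single bond, C8-C1 drops to a single bond, and C1-C2 rises to a double bond. C7-C5 goes from a triple bond to a double bond.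

What stands at the end? The product `O=C1O[C@H:9]2[CH:2]=[C:1](C(F)(F)F)[C@@H:8]1[C:7](C(F)(F)F)=[CH:5]2` is a bridged lactone with C9 and C8 as its bridgeheads. Three bridges link them: the ring oxygen with the carbonyl carbon, C2 with C1, and C5 with C7. The trifluoromethyl groups stay on C1 and C7, and both of these carbons are bonded to C8.

How far a bond has come means the share that it has made of its change in Wiberg bond order between the path's two ends; energies are electronic, at B3LYP-D3(BJ)/def2-SVP, in the gas phase, counted from the complex of the two partners.

The barrier comes to 22.8 kcal/mol, the reaction energy to -37.9 kcal/mol.

The saddle point in numbers: C8-C7 2.24 Å (bond order 0.31) and C9-C5 2.26 Å (bond order 0.31).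

At the saddle point the two forming bonds have come 31% of their way on the mean; its class, 234 steps computed alike, has a median of 33%, with eight of ten from 31% to 35%: this step lies at the lower edge of that span, within a point of its end.

Cut in two at their median reaction energy, -32.0 kcal/mol, these steps part so: the more downhill half has its saddle points at a median of 32%, the other half at 34%: in this class the bonds have come less far at the saddle points of the more downhill steps; this step is of the more downhill half.

Its class beside two others computed alike, in the order of their median reaction energies; each gives that median and the median of how far the bonds have come at the saddle points: 68 steps of the kind a 1,3-dipolar cycloaddition of a nitrile oxide to a thiocarbonyl group: -35.1 kcal/mol, 23%; this step's own class, 234 steps: -32.0 kcal/mol, 33%; 54 steps of the kind a [2+2] cycloreversion of a 4-alkylidene beta-lactone to two ketenes: +24.5 kcal/mol, 57%.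

A next step of this step's class has 2 points to allow for around the class's median: eight of ten or more of its steps keep within that; less far the more downhill that next step is. At the more reliable ωB97M-V/def2-TZVP the median reaction energy for the 1,3-dipolar cycloaddition of a nitrile oxide to a thiocarbonyl group would be about -45 kcal/mol in place of -35.1 kcal/mol.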